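Exam question: along what path does the step `C[CH2:9][C:3]1(C)[CH:7]=[CH:5]1>>C[CH2:9][CH:7]1[CH:5]=[C:3]1C` run, how high is its barrier, and in what sequence do its bonds change?

In the reactant, the saturated ring carbon C3 bears a methyl group and an ethyl group, the latter attached through C9. Its ring neighbours C7 and C5 each carry one hydrogen and are joined by the double bond of the three-membered ring. In the product the ethyl group stands on C7, the methyl group stays on C3, and the double bond lies between C5 and C3. Comparing the two structures, C9-C7 forms and C3-C9 breaks, while C3-C5 rises to a double bond and C7-C5 drops to a single bond. The ethyl group thus shifts across the ring.

From the structures one would expect a thermal shift of this kind to have no easy orbital route. The forecaster reasoned that the old bond would have to stretch a long way before the new one could form. Loosening C3-C9 should let C3 flatten, and the methyl group there should help that centre. The forecaster judged that C9, a primary alkyl carbon, would be a poor migrating group. It guessed a value for the barrier from these points. The forecaster expected C3-C9 to stretch first and C9-C7 to form only then. It pictured the transition state roughly midway between the two ends. The path should run in two stages through that single transition state, with a flat stretch beyond the saddle.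

Now the calculation. Unless something else is named, an energy here is an electronic energy at B3LYP-D3(BJ)/def2-SVP in the gas phase, and a barrier is counted from the minimum at the reactant end of the path. By bond order is meant the Wiberg bond order in the IAO basis, by charge the IAO charge.

The atom to watch is C9: 49% into the stretch of the path in which the bonds change, the electronic energy at B3LYP-D3(BJ)/def2-SVP in the gas phase stands at 79.8 kcal/mol above the minimum at the reactant end of the path; C9-C7 is 2.39 Å long (bond order 0.16), C3-C9 is 2.36 Å long (0.23).

Where does the transition state lie? The transition state comes at 51% of the stretch of the path in which the bonds change. The blind forecast that the transition state would be central holds: the two forming and breaking bonds have made 49% of their change in bond order at the transition state, on average: by that measure (under 40% early, over 60% late) it is central; where it lies on the way, in per cent of the stretch, is another measure.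

How high is the climb? It comes out as a barrier in electronic energy above the minimum at the reactant end of the path at ωB97M-V/def2-TZVP//B3LYP-D3(BJ)/def2-SVP in the gas phase that comes to 86.5 kcal/mol. Beside it stands a barrier in electronic energy above the minimum at the reactant end of the path at B3LYP-D3(BJ)/def2-SVP in the gas phase that comes to 79.9 kcal/mol. The blind forecast of 47.0 kcal/mol for the barrier in electronic energy above the minimum at the reactant end of the path at B3LYP-D3(BJ)/def2-SVP in the gas phase came out 32.9 kcal/mol too low.

Do the bonds change together or one after the other? The blind forecast that C3-C9 would change before C9-C7 along the path holds: along the path C3-C9 changes before C9-C7. C3-C9 reaches half of its change at 37% of the stretch of the path in which the bonds change, and C9-C7 reaches half of its change at 64% of that stretch.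

How many stages does the path have? The blind forecast that the path would run in two stages does not hold: along the path the bonds change in one stage.

Then C7 is the atom to look at: 96% into the stretch of the path in which the bonds change, the electronic energy at B3LYP-D3(BJ)/def2-SVP in the gas phase stands at 34.1 kcal/mol above the minimum at the reactant end of the path; C9-C7 is 1.91 Å long (bond order 0.88), C3-C9 is 2.54 Å long (0.01).

At 96% of that stretch the path is not yet at its end: the energy there lies 38.8 kcal/mol above the minimum at the product end of the path. Overall the calculation gives a reaction energy in electronic energy between the minima at the two ends of the path at B3LYP-D3(BJ)/def2-SVP in the gas phase that comes to -4.7 kcal/mol.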